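How does the carbon on boron end up on oxygen in this step, and how high is the barrier?

Good question; let us read the drawing patiently, atom by atom. Here is the step: `COC(=O)[CH2:6][B-:7](OC)(OC)[O:1][OH:2]>>COC(=O)[CH2:6][O:1][B-:7](OC)(OC)[OH:2]`. On the left, B7 carries a formal negative charge and four groups: two methoxy groups, the methylene carbon C6, and the hydroperoxy group through O1. C6 has the ester group next to it, and O2 is the terminal oxygen of the hydroperoxy group, bearing the hydrogen. On the right, B7 again carries the negative charge and both methoxy groups, O1 now links C6 to B7, and O2 sits on B7 as a hydroxyl group. Reading the two sides against each other, C6-O1 and B7-O2 form, while C6-B7 and O1-O2 break. The bond from B7 to O1 stands on both sides, and so do the methoxy groups and the ester group. The step drawn here, read from left to right, is a 1,2-shift of a carbon group from boron to oxygen in the hydroperoxide adduct of a boronic ester or a borane, the kind of step met in its oxidation.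

We will now walk from the reactant end of the path to the product end, and the numbers need their terms. Unless something else is named, an energy here is an electronic energy at B3LYP-D3(BJ)/ma-def2-SVP (with p functions on hydrogen) in a conductor-like polarizable continuum model of water, and a barrier is counted from the minimum at the reactant end of the path; the geometries were optimised in that medium too. The charges are IAO charges and the bond orders are of Wiberg's kind, in the IAO basis.

Where does the transition state lie? The transition state lies at 21% of the stretch of the path in which the bonds change. Look there at O1, its two neighbours C6 and O2, and B7: at 21% of the stretch of the path in which the bonds change the electronic energy at B3LYP-D3(BJ)/ma-def2-SVP (with p functions on hydrogen) in a conductor-like polarizable continuum model of water is 20.6 kcal/mol above the minimum at the reactant end of the path, with C6-O1 at 2.18 Å (bond order 0.27), B7-O2 at 2.52 Å (0.04), C6-B7 at 2.15 Å (0.28), O1-O2 at 1.83 Å (0.55).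

How high is the barrier? The calculation gives a 20.6 kcal/mol barrier in electronic energy above the minimum at the reactant end of the path at B3LYP-D3(BJ)/ma-def2-SVP (with p functions on hydrogen) in a conductor-like polarizable continuum model of water. Right beside it stands a 32.4 kcal/mol barrier in electronic energy above the minimum at the reactant end of the path at ωB97M-V/def2-TZVP//B3LYP-D3(BJ)/ma-def2-SVP (with p functions on hydrogen) in a conductor-like polarizable continuum model of water.

How far have the four bonds come at that point, counted by bond order? The four forming and breaking bonds have made 35% of their change in bond order at the transition state, on average: by that measure (under 40% early, over 60% late) it is early; where it lies on the way, in per cent of the stretch, is another measure. Between C6-B7 and C6-O1, which is further along there? At the transition state, C6-B7 is further along than C6-O1. And between O1-O2 and C6-O1? At the transition state, C6-O1 is less advanced than O1-O2.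

Do the bonds change together or one after the other? Along the path C6-B7 changes before C6-O1. Placed on the stretch, C6-B7 reaches half of its change at 15% of the stretch of the path in which the bonds change, while C6-O1 reaches half of its change at 32% of that stretch. The path runs in two stages through a single transition state, with no minimum between them.

Turn now to O2 and B7: at 75% of the stretch of the path in which the bonds change the electronic energy at B3LYP-D3(BJ)/ma-def2-SVP (with p functions on hydrogen) in a conductor-like polarizable continuum model of water is 39.0 kcal/mol below the minimum at the reactant end of the path, with C6-O1 at 1.41 Å (bond order 0.96), B7-O2 at 2.30 Å (0.32), C6-B7 at 2.41 Å (0.01), O1-O2 at 2.65 Å (0.02). At 75% of that stretch the path is not yet at its end: the energy there lies 36.2 kcal/mol above the minimum at the product end of the path. For the step as a whole, the calculation finds a -75.2 kcal/mol reaction energy in electronic energy between the minima at the two ends of the path at B3LYP-D3(BJ)/ma-def2-SVP (with p functions on hydrogen) in a conductor-like polarizable continuum model of water.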